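`C/[N:7]=[CH:2]/[C:1](C)=[CH:5]\[O:9][SiH:8](C)C`

I start with the drawing. Si8 carries a hydrogen and two methyl groups, and it sits on O9. O9 is bonded to C5, and C5 is double-bonded to C1. C1 carries a methyl group and is joined to C2. C2 is double-bonded to N7, and N7 carries a methyl group. The whole step is `C/[N:7]=[CH:2]/[C:1](C)=[CH:5]\[O:9][SiH:8](C)C>>C[N:7](/[CH:2]=[C:1](/C)[CH:5]=[O:9])[SiH:8](C)C`.

The step drawn here, read from left to right, is a 1,5-shift of a silyl group from oxygen to nitrogen.

I commit to the bonds. N7-Si8 forms. O9-Si8 breaks. C2-C1 rises to a double bond. C5-O9 rises to a double bond. N7-C2 drops to a single bond. C1-C5 drops to a single bond.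

How hard should that be? The forecaster pictured a cyclic path with hypervalent silicon. It reasoned that silicon would have to bend toward N7 while the chain twisted. It thought such a shift should be accessible but not fast. The forecaster reasoned that the hydrogen on Si8 would ease the approach of N7.

And the balance of the two sides? The forecaster judged the silicon-oxygen bond stronger than the silicon-nitrogen bond, which should push the step uphill. It expected the nitrogen lone pair conjugated into the aldehyde to pay back part of that. It also expected the strong carbon-oxygen double bond to help. It concluded that the net step should stay uphill.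

Now I need energies. The level is ωB97M-V/def2-TZVP//B3LYP-D3(BJ)/def2-SVP in the gas phase and the energies are given in electronic energy, unless something else is named; a barrier is counted from the reactant at its lowest located minimum.

I take the height of the climb first. The calculation finds a 7.5 kcal/mol barrier in electronic energy above the reactant at its lowest located minimum at ωB97M-V/def2-TZVP//B3LYP-D3(BJ)/def2-SVP in the gas phase.

The blind forecast of 24.0 kcal/mol for the barrier in electronic energy above the reactant at its lowest located minimum at ωB97M-V/def2-TZVP//B3LYP-D3(BJ)/def2-SVP in the gas phase came out 16.5 kcal/mol too high.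

Next I keep the same geometries and swap the method. With the saddle point and the minima on both sides kept as optimised at B3LYP-D3(BJ)/def2-SVP, the barrier in electronic energy above the reactant at its lowest located minimum in the gas phase comes to 4.8 kcal/mol at B3LYP-D3(BJ)/def2-SVP, 2.6 kcal/mol at PBE0-D3(BJ)/def2-SVP, 7.7 kcal/mol at ωB97X-D/6-311+G(d,p) and 7.5 kcal/mol at ωB97M-V/def2-TZVP.

I go through the shifts one at a time. Going from B3LYP-D3(BJ)/def2-SVP to PBE0-D3(BJ)/def2-SVP//B3LYP-D3(BJ)/def2-SVP, in electronic energy in the gas phase, lowers the barrier, counted from the reactant at its lowest located minimum, by 2.2 kcal/mol. The second shift runs the other way: going from B3LYP-D3(BJ)/def2-SVP to ωB97X-D/6-311+G(d,p)//B3LYP-D3(BJ)/def2-SVP, in electronic energy in the gas phase, raises the barrier, counted from the reactant at its lowest located minimum, by 2.9 kcal/mol.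

My last question is where the step leads.

The path ends at a reaction energy of 1.0 kcal/mol in electronic energy between the minima at the two ends of the path at ωB97M-V/def2-TZVP//B3LYP-D3(BJ)/def2-SVP in the gas phase.

I also note a reaction energy of -0.3 kcal/mol in electronic energy between the minima at the two ends of the path at B3LYP-D3(BJ)/def2-SVP in the gas phase.

The calculation adds a reaction energy of 4.4 kcal/mol in electronic energy between the separate, relaxed molecules of the two sides at ωB97M-V/def2-TZVP//B3LYP-D3(BJ)/def2-SVP in the gas phase.

The blind forecast of 6.0 kcal/mol for the reaction energy in electronic energy between the separate, relaxed molecules of the two sides at ωB97M-V/def2-TZVP//B3LYP-D3(BJ)/def2-SVP in the gas phase came out 1.6 kcal/mol too high, which counts as a hit.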